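Which bonds change when these two molecules react, in what order, and how high is the barrier?

Let us start with the drawing and read it atom by atom. Here is the reaction as drawn: `C/[N+:9]([CH2-:7])=[CH:5]/C.C[C:1](CC#N)=[CH2:2]>>C[N:9]1[CH2:7][C@:1](C)(CC#N)[CH2:2][C@@H:5]1C`.

On the left stands `C/[N+:9]([CH2-:7])=[CH:5]/C`. Its N9 carries the formal positive charge and a methyl group. N9 has two further carbon neighbours: C7, a methylene carbon with the formal negative charge, and C5, joined to N9 by a double bond and bearing a methyl group and one hydrogen. The alkene is `C[C:1](CC#N)=[CH2:2]`. Its double bond joins C1 and C2. C2 is a methylene end, with two hydrogens and no other group. C1 bears a methyl group and a methylene that carries the cyano group, so C1 has no hydrogen.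

As drawn, from left to right, this step is a 1,3-dipolar cycloaddition of an azomethine ylide to an alkene.

Now compare the two sides of the arrow. C5-C2 forms and C7-C1 forms, which makes two new bonds. In `C[N:9]1[CH2:7][C@:1](C)(CC#N)[CH2:2][C@@H:5]1C` the atoms N9, C7, C1, C2 and C5 make a ring of five atoms. C5-N9 drops to a single bond, and C2-C1 drops to a single bond. C1 keeps both of its groups as a ring carbon, and C5 keeps its methyl group and its hydrogen.

What the drawing leaves open is how all this runs along the path, and for that we need two conventions. Unless something else is named, barriers are counted from the complex of the two partners and given in electronic energy, in the gas phase, at B3LYP-D3(BJ)/def2-SVP. By bond order is meant the Wiberg bond order in the IAO basis.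

Look at the atom pairs C5 and C2, and C7 and C1. Once 24% of the stretch of the path in which the bonds change lies behind, the electronic energy at B3LYP-D3(BJ)/def2-SVP in the gas phase has come to 4.8 kcal/mol above the complex of the two partners; C5-C2 measures 2.64 Å (bond order 0.14), C7-C1 measures 2.65 Å (0.14).

How high is the barrier? The calculation gives a 5.9 kcal/mol barrier in electronic energy above the complex of the two partners at B3LYP-D3(BJ)/def2-SVP in the gas phase. Beside it stands an 8.4 kcal/mol barrier in electronic energy above the complex of the two partners at ωB97M-V/def2-TZVP//B3LYP-D3(BJ)/def2-SVP in the gas phase.

Where does the transition state lie on the way? The transition state is reached at 38% of the stretch of the path in which the bonds change.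

How far have the forming bonds come there, by bond order? The two forming bonds have made 26% of their change in bond order at the transition state, on average: by that measure (under 40% early, over 60% late) it is early; where it lies on the way, in per cent of the stretch, is another measure.

Which of the two, C5-C2 or C7-C1, has come further at that point? At the transition state, C5-C2 and C7-C1 are about equally far along.

And along the whole path, do these two bonds change as one, or one after the other? Along the path C5-C2 and C7-C1 change together.

Look again at C5 and C2, and at C7 and C1, on the other side of the barrier. Once 97% of the stretch of the path in which the bonds change lies behind, the electronic energy at B3LYP-D3(BJ)/def2-SVP in the gas phase has come to 41.6 kcal/mol below the complex of the two partners; C5-C2 measures 1.74 Å (bond order 0.92), C7-C1 measures 1.71 Å (0.90).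

Note that the point at 97% of that stretch is not the path's end: its energy stands 12.6 kcal/mol above the minimum at the product end of the path. In the calculation the step has a reaction energy that comes to -54.2 kcal/mol in electronic energy between the minima at the two ends of the path at B3LYP-D3(BJ)/def2-SVP in the gas phase.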